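`c1coc([C:4](=[O:5])[SiH3:7])n1>>c1coc([C:4][O:5][SiH3:7])n1`

`Clc1cccc([C:4](=[O:5])[SiH3:7])c1>>Clc1cccc([C:4][O:5][SiH3:7])c1`

Taken from left to right as drawn, each of the two reactions is a 1,2-shift of silicon from carbon to oxygen in an acylsilane.

One group on C4 separates the two reactions: the oxazol-2-yl member has an oxazol-2-yl ring there, and the 3-chlorophenyl member has a 3-chlorophenyl ring. On the left-hand side of each reaction stands the acylsilane, in which C4 has three partners: the ring, O5 through a double bond, and Si7 of the silyl group. On the right-hand side stands an isomer in which Si7 is bonded to O5, and C4 has two neighbours, O5 and the ring, as a divalent carbon. Between the two sides, the Si7-O5 bond forms and the Si7-C4 bond breaks. The C4-O5 bond drops to a single bond. The changed group stands on C4 on both sides, directly on an atom whose bonds change. In the oxazol-2-yl member, the ring carbon bonded to C4 lies between the ring oxygen and the ring nitrogen. In the 3-chlorophenyl member, the chlorine is further off, meta to the ring carbon bonded to C4.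

One definition serves both members: right-hand side less left-hand side, taken between the reactant and the product, each at its lowest located minimum; what is compared throughout is the reaction energy at B3LYP-D3(BJ)/def2-SVP in the gas phase; the four numbers rest on the structures optimised at B3LYP-D3(BJ)/def2-SVP, on which the harmonic frequencies are computed at the same level; lower means more negative or less positive, and a lower member is named only where the two differ by more than 1.0 kcal/mol; in the free energies the temperature is 298.15 K and each molecule is an ideal gas at 1 atm.

The oxazol-2-yl member's reaction energy in electronic energy amounts to 34.6 kcal/mol, the 3-chlorophenyl member's to 33.0 kcal/mol; the 3-chlorophenyl member's reaction energy is the lower of the two, by 1.6 kcal/mol.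

In free energy the oxazol-2-yl member shows a reaction energy of 34.0 kcal/mol, the 3-chlorophenyl member one of 32.8 kcal/mol; the 3-chlorophenyl member's reaction energy is the lower of the two, by 1.2 kcal/mol.

The difference, the 3-chlorophenyl member's reaction energy less the oxazol-2-yl member's, is itself a reaction energy: that of a formal exchange, the 3-chlorophenyl member's reaction run forwards and the oxazol-2-yl member's run backwards.

The oxazol-2-yl member's reaction energy shifts by -0.6 kcal/mol between electronic energy and free energy; the 3-chlorophenyl member's shifts by -0.2 kcal/mol; the difference between the two changes by 0.4 kcal/mol, from -1.6 kcal/mol to -1.2 kcal/mol.

The count for this class covers 98 pairs built from 80 reactions: by size, reaction energies shift by 0.8 kcal/mol in the median and differences change by 0.4 kcal/mol; eight in ten differences change by no more than 0.6 kcal/mol; ranking is possible in electronic energy for 47 pairs: in free energy the ranking comes out the same in 41, opposite in none, too close to call in 6; this pair was itself counted for the class.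

For a pair of the class that was not counted, take the difference in free energy to be its value in electronic energy: within 0.6 kcal/mol of that value eight times out of ten; in 41 of the 47 ranked pairs the lower member stays the same; for a single reaction energy the median shift is 0.8 kcal/mol: at least twice a difference's 0.4 kcal/mol; agreement between the two settings is counted; the accuracy of the harmonic treatment is a separate matter.

Carried over unchanged, this pair's difference would be off by 0.4 kcal/mol, within the 0.6 kcal/mol allowed; the 3-chlorophenyl member stays the lower member, in electronic energy and in free energy.

How often such an estimate holds was counted on some computed cases of the class; for further cases it may hold less often.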